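In `[CH3:6][OH:3].c1ccc(/[N:5]=[CH:8]/c2ccco2)cc1>>[CH2:6]=[O:3].c1ccc([NH:5][CH2:8]c2ccco2)cc1`, H6-C8 and H3-N5 have to be made, and H6-C6 and O3-H3 have to be broken. As drawn, from left to right, this step is an uncatalysed transfer of two hydrogens from an alcohol to an imine. The alcohol is methanol, `[CH3:6][OH:3]`: C6 carries three hydrogens, H6 among them, and O3 carries H3, the hydroxyl hydrogen. The imine `[CH:8](=[N:5]\c1ccccc1)/c1ccco1` has a double bond between N5 and C8. N5 bears a phenyl ring, six-membered and all carbon. C8 bears one hydrogen and a furan ring, five-membered with one ring oxygen and joined through the ring carbon next to that oxygen. The two hydrogens that change partners start on neighbouring atoms of the alcohol, C6 and O3, and end on neighbouring atoms of the imine, C8 and N5. H6 passes from carbon to carbon, from C6 to C8. H3 passes from oxygen to nitrogen, from O3 to N5. As drawn, no bond between heavy atoms of the two molecules forms. The C6-O3 bond rises to a double bond. The C8-N5 bond drops to a single bond. The phenyl and furan rings have no atom among the bonds that change, and each stays attached to the atom that carried it. In the products, C6 bears two hydrogens in formaldehyde, `[CH2:6]=[O:3]`, while in the secondary amine `c1ccc([NH:5][CH2:8]c2ccco2)cc1` C8 bears the former H6 beside its original hydrogen, and N5 bears the former H3 beside the phenyl ring and C8. Both barriers are electronic energies in the gas phase, counted from the separated molecules, on geometries from B3LYP-D3(BJ)/def2-SVP. The barrier of this step: 26.6 kcal/mol at B3LYP/def2-SVP; 20.1 kcal/mol at B3LYP-D3(BJ)/def2-SVP; the move, -6.5 kcal/mol. The 50 steps of its class computed alike show -6.8 kcal/mol in the median for that change, eight of ten between -8.9 kcal/mol and -5.6 kcal/mol: this step lies inside that span. In eight of ten or more of these steps the class's median, added to the barrier at B3LYP/def2-SVP, gave the barrier at B3LYP-D3(BJ)/def2-SVP to within 2.1 kcal/mol: on a next step of the class computed alike allow for that much. For this step the sum is 19.8 kcal/mol and the barrier at B3LYP-D3(BJ)/def2-SVP 20.1 kcal/mol: 0.3 kcal/mol apart, within the allowance; with nothing added the two barriers lie 6.5 kcal/mol apart; this step is itself among the 50 steps counted. B3LYP-D3(BJ)/def2-SVP puts this step's barrier too low: on the same geometries ωB97M-V/def2-TZVP gives 30.4 kcal/mol.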